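The question is where on its path the saddle point of the step `COC(=O)[CH:7]=[N+:2]=[N-:9].FC(F)(F)[C:5]#[CH:8]>>COC(=O)[C@@H:7]1[N:2]=[N:9][CH:8]=[C:5]1C(F)(F)F` lies, and where that place stands among the steps of its class. Two bonds have to be made, C7-C5 and N9-C8, and no bond breaks outright: C7-N2 drops to a single bond and C5-C8 drops to a double bond. C7 and N9 are the two ends of the chain C7, N2, N9 of the diazo compound, and C5 and C8 are the two carbons of the triple bond of the alkyne, so each end of the chain takes a new bond to one alkyne carbon and a ring closes. The step drawn here, read from left to right, is a 1,3-dipolar cycloaddition of a diazo compound to an alkyne.

The diazo compound `COC(=O)[CH:7]=[N+:2]=[N-:9]` carries its formal charges on the chain, plus on N2 and minus on N9. C7 carries one hydrogen and the methyl ester group, whose carbonyl carbon is bonded directly to C7. N2 and N9 carry no substituent. The alkyne `[CH:8]#[C:5]C(F)(F)F` has its triple bond at the end of the molecule: C8 carries one hydrogen, and C5 carries the trifluoromethyl group. The labels say which end meets which. The ester-bearing C7 forms its new bond to C5, the carbon with the trifluoromethyl group, and the bare nitrogen N9 forms its new bond to C8, the carbon with the hydrogen.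

The product `COC(=O)[C@@H:7]1[N:2]=[N:9][CH:8]=[C:5]1C(F)(F)F` is a ring of five atoms, in the order C7, N2, N9, C8, C5, and it carries no formal charges. Its two substituted carbons, C7 and C5, are neighbours in the ring. N2-N9 is drawn as a double bond in the diazo compound and in the product. C7 now has four single bonds, to its hydrogen, to the ester carbon, to N2 and to C5, and it is drawn as a stereocentre. C8 keeps its hydrogen and C5 keeps its trifluoromethyl group. At the saddle point the reacting atoms form a ring of five atoms, and the ester carbonyl group there is s-cis to the reacting C7-N2 double bond.

At B3LYP-D3(BJ)/def2-SVP in the gas phase: electronic energies, counted from the complex of the two partners; a bond's progress is the share made of its change in Wiberg bond order between the path's two ends. The step has a barrier of 16.6 kcal/mol and a reaction energy of -43.4 kcal/mol. The saddle point in numbers: C7-C5 2.23 Å (bond order 0.30) and N9-C8 2.26 Å (bond order 0.29). 28%: so far, on the mean, the two forming bonds have come at the saddle point; over 233 steps of the class, computed alike, the median is 27%, and the middle eight tenths run from 23% to 30%: this step lies inside that span. Up to a reaction energy of -44.0 kcal/mol, their median, these steps make up the more downhill half, with saddle points at a median of 25%; the other half at 28%: in this class the bonds have come less far at the saddle points of the more downhill steps; this step is of the less downhill half. Beside two other classes computed alike, from the most downhill on, each with its median reaction energy and the median of how far the bonds have come at its saddle points: this step's own class, 233 steps: -44.0 kcal/mol, 27%; 97 steps of the kind a transfer of two hydrogens from an amine borane to a carbonyl group: -15.3 kcal/mol, 38%; 32 steps of the kind a [2+2] cycloreversion of a cyclobutanone to a ketene and an alkene: +22.7 kcal/mol, 52%. In this step's class the bonds have come within 4 points of the class's median in eight of ten or more of the steps: so much to allow for on a next step of the class; less far the more downhill that next step is.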